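`C[S@:7](=[O:1])[CH2:5]/[CH:6]=[CH:9]/c1cccnc1`

C9-O1 has to form and C5-S7 has to break in `C[S@:7](=[O:1])[CH2:5]/[CH:6]=[CH:9]/c1cccnc1>>C[S:7][O:1][C@H:9](c1cccnc1)[CH:6]=[CH2:5]`.

The step drawn here, read from left to right, is a [2,3]-sigmatropic rearrangement of an allylic sulfoxide or selenoxide (the Mislow-Evans type).

What is the molecule on the left? It is an allylic sulfoxide. S7 carries a methyl group, the oxygen O1 and the methylene carbon C5, and it is a stereocentre as drawn. C5 is joined to C6, and C6 is joined to C9 by a double bond drawn trans. C9 carries one hydrogen and a pyridine ring whose nitrogen stands meta to the point of attachment.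

What is the molecule on the right? It is a sulfenate ester. S7 has two single bonds, one to the methyl carbon and one to O1, and it is a stereocentre no longer.

Which carbon takes the oxygen? It is C9, at the other end of the three-carbon chain from C5. C9 is the stereocentre of the product, with O1, C6, its hydrogen and the pyridine ring around it.

Which drawn bond orders change? S7-O1 drops to a single bond. C9-C6 drops to a single bond. C6-C5 rises to a double bond, and C5 is a methylene end with two hydrogens.

By reaction energy is meant the difference between the reactant and the product, each at its lowest located minimum; the geometries come from B3LYP-D3(BJ)/def2-SVP and stay the same at both levels; the energies are electronic, in the gas phase.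

This step's reaction energy is -5.0 kcal/mol at B3LYP-D3(BJ)/def2-SVP and 4.0 kcal/mol at ωB97M-V/def2-TZVP: a shift of +9.0 kcal/mol; the two levels give the reaction energy opposite signs.

In this class, with 139 steps counted, the shift has its median at +8.8 kcal/mol; +2.1 kcal/mol to +10.7 kcal/mol holds eight of ten; among those counted, this step lies inside that span.

With a further step of this class in hand, add 8.8 kcal/mol to its reaction energy at B3LYP-D3(BJ)/def2-SVP to estimate the one at ωB97M-V/def2-TZVP; the margin is 6.7 kcal/mol (how far the span above reaches from its median); it is the shift's spread that the margin measures: how near either level comes to the true value is another matter.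

On this step: -5.0 kcal/mol plus 8.8 kcal/mol gives 3.8 kcal/mol, where ωB97M-V/def2-TZVP gives 4.0 kcal/mol, 0.2 kcal/mol away, inside the margin.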